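`[CH3:6][OH:8].COC[C:1](c1cccc(C(F)(F)F)c1)=[O:3]`

The carbonyl carbon C1 carries the doubly bonded oxygen O3, a methoxymethyl group and a benzene ring with a trifluoromethyl group in the meta position. In the other molecule, the carbon C6 carries H6 and the hydroxyl oxygen O8, and O8 carries H8. Drawn with labels, the step is `[CH3:6][OH:8].COC[C:1](c1cccc(C(F)(F)F)c1)=[O:3]>>[CH2:6]=[O:8].COC[C@@H:1](c1cccc(C(F)(F)F)c1)[OH:3]`.

The step drawn here, read from left to right, is an uncatalysed transfer of two hydrogens from an alcohol to a carbonyl group.

Two bonds form, H6-C1 and H8-O3, and two break, H6-C6 and O8-H8. C6-O8 rises to a double bond and C1-O3 drops to a single bond.

The forecaster reasoned that C6 would be a poor source of H6 for want of a stabilising substituent. It expected the trifluoromethyl-bearing ring and the methoxymethyl group to make C1 a readier acceptor of H6 but to give the proton transfer to O3 no help. It judged the height of the barrier from these effects, with no metal or acid to assist. The forecaster pictured O8, H8, O3, C1, H6 and C6 in a single cycle with no intermediate, and it expected one continuous stage. A symmetric-looking ring should put the transition state centrally. The forecaster argued that H6 would have to leave the saturated carbon C6 before real bonding to C1 could take shape, so H6-C6 should change before H6-C1.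

The level is B3LYP-D3(BJ)/def2-SVP in the gas phase and the energies are given in electronic energy, unless something else is named; a barrier is counted from the complex of the two partners. By bond order is meant the Wiberg bond order in the IAO basis, by charge the IAO charge.

Where do H6 and H8 sit between their neighbours, C6 and C1, O8 and O3? In the calculation, 1% into the stretch of the path in which the bonds change, the electronic energy at B3LYP-D3(BJ)/def2-SVP in the gas phase stands at 10.9 kcal/mol above the complex of the two partners; H6-C1 is 1.94 Å long (bond order 0.05), H8-O3 is 1.61 Å long (0.11), H6-C6 is 1.11 Å long (0.90), O8-H8 is 0.98 Å long (0.76).

Where on the path does the transition state lie? The transition state lies at 44% of the stretch of the path in which the bonds change. The blind forecast that the transition state would be central holds: judged by how far the bond changes have come, the transition state is central.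

How high is that pass? The calculation gives a barrier in electronic energy above the complex of the two partners at B3LYP-D3(BJ)/def2-SVP in the gas phase that comes to 32.5 kcal/mol. Beside it stands a barrier in electronic energy above the complex of the two partners at ωB97M-V/def2-TZVP//B3LYP-D3(BJ)/def2-SVP in the gas phase that comes to 36.8 kcal/mol. As for the height of the pass, the blind forecast of 38.0 kcal/mol for the barrier in electronic energy above the complex of the two partners at B3LYP-D3(BJ)/def2-SVP in the gas phase came out 5.5 kcal/mol too high.

Do the bonds change together or one after the other? Along the path H8-O3 and H6-C1 change together. Around H6, H6-C6 is half changed at 44% of the stretch of the path in which the bonds change, and H6-C1 is half changed at 45% of that stretch. On the sequence at that atom, the blind forecast that H6-C6 would change before H6-C1 along the path stays open: the calculation does not settle it. Over the whole path, the forecast that the path would run in one stage holds: the path runs in one stage.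

Past the top, C1 and O3 are the atoms to look at. 77% into the stretch of the path in which the bonds change, the electronic energy at B3LYP-D3(BJ)/def2-SVP in the gas phase stands at 22.1 kcal/mol above the complex of the two partners; H6-C1 is 1.12 Å long (bond order 0.80), H8-O3 is 0.98 Å long (0.75), H6-C6 is 1.70 Å long (0.11), O8-H8 is 1.62 Å long (0.12).

At 77% of that stretch the path is not yet at its end: the energy there lies 14.6 kcal/mol above the minimum at the product end of the path. The calculation finds a 7.5 kcal/mol reaction energy in electronic energy between the minima at the two ends of the path at B3LYP-D3(BJ)/def2-SVP in the gas phase.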